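`C1CC1[N+:4](=[CH2:9])[O-:3].FC[C:7]#[CH:1]`

Five reacting atoms make up the ring at the saddle point: C9, N4, O3, C1 and C7. Here is the step as drawn: `C1CC1[N+:4](=[CH2:9])[O-:3].FC[C:7]#[CH:1]>>FC[C:7]1=[CH:1][O:3][N:4](C2CC2)[CH2:9]1`.

As drawn, from left to right, this step is a 1,3-dipolar cycloaddition of a nitrone to an alkyne.

I read the left side. In `[CH2:9]=[N+:4]([O-:3])C1CC1`, N4 carries the formal plus charge. It has a double bond to C9 and a single bond to O3, and O3 carries the formal minus charge. In `[CH:1]#[C:7]CF`, C7 and C1 share a triple bond. C7 bears the fluoromethyl group and C1 bears a hydrogen.

Now the right side. C9-C7 is a new bond. O3-C1 is a new bond. Two bonds form, and the product has a five-membered ring. C9-N4 drops to a single bond. C7-C1 is a double bond in the product.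

That settles the bonds, and I move on to the energies. The saddle point and the minima on both sides were optimised at B3LYP-D3(BJ)/def2-SVP. Every other level here is a single point on those structures. How high is the barrier at each level? How far does the number differ from the geometry's own level? Energies are given in electronic energy at B3LYP-D3(BJ)/def2-SVP in the gas phase and a barrier is counted from the separated molecules, unless something else is named.

I take the shifts one level at a time, beginning with the two levels on the other basis set. From B3LYP-D3(BJ)/def2-SVP to B3LYP/6-31G(d)//B3LYP-D3(BJ)/def2-SVP the barrier, counted from the separated molecules, rises by 5.4 kcal/mol (this shift includes the effect of dropping the dispersion correction); both barriers are in electronic energy in the gas phase. The next level keeps that basis set and adds the dispersion term. From B3LYP-D3(BJ)/def2-SVP to B3LYP-D3(BJ)/6-31G(d)//B3LYP-D3(BJ)/def2-SVP the barrier, counted from the separated molecules, moves by 0.7 kcal/mol: the two values count as about the same; both barriers are in electronic energy in the gas phase. Now I return to the basis set of the geometry and take another functional. From B3LYP-D3(BJ)/def2-SVP to PBE0-D3(BJ)/def2-SVP//B3LYP-D3(BJ)/def2-SVP the barrier, counted from the separated molecules, falls by 1.6 kcal/mol; both barriers are in electronic energy in the gas phase. I keep that basis set and take a third functional. From B3LYP-D3(BJ)/def2-SVP to ωB97X-D/def2-SVP//B3LYP-D3(BJ)/def2-SVP the barrier, counted from the separated molecules, rises by 2.3 kcal/mol; both barriers are in electronic energy in the gas phase. I keep the third functional and take a new basis set. From B3LYP-D3(BJ)/def2-SVP to ωB97X-D/def2-TZVP//B3LYP-D3(BJ)/def2-SVP the barrier, counted from the separated molecules, rises by 7.1 kcal/mol; both barriers are in electronic energy in the gas phase.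

Now I want the barriers themselves, in the same order. One set of structures, the saddle point and the minima on both sides as optimised at B3LYP-D3(BJ)/def2-SVP, gives a barrier in electronic energy above the separated molecules in the gas phase of 6.1 kcal/mol at B3LYP-D3(BJ)/def2-SVP, 11.5 kcal/mol at B3LYP/6-31G(d), 5.4 kcal/mol at B3LYP-D3(BJ)/6-31G(d), 4.5 kcal/mol at PBE0-D3(BJ)/def2-SVP, 8.4 kcal/mol at ωB97X-D/def2-SVP and 13.2 kcal/mol at ωB97X-D/def2-TZVP.

The reaction energies come next, again in that order. The calculation gives the step a -52.7 kcal/mol reaction energy at B3LYP-D3(BJ)/def2-SVP in the gas phase, in electronic energy, between the separate, relaxed molecules of the two sides. Next comes a -49.7 kcal/mol reaction energy at B3LYP/6-31G(d)//B3LYP-D3(BJ)/def2-SVP in the gas phase, in electronic energy, between the separate, relaxed molecules of the two sides. I write down a -54.8 kcal/mol reaction energy at B3LYP-D3(BJ)/6-31G(d)//B3LYP-D3(BJ)/def2-SVP in the gas phase, in electronic energy, between the separate, relaxed molecules of the two sides. Then I have a -60.3 kcal/mol reaction energy at PBE0-D3(BJ)/def2-SVP//B3LYP-D3(BJ)/def2-SVP in the gas phase, in electronic energy, between the separate, relaxed molecules of the two sides. After that stands a -58.1 kcal/mol reaction energy at ωB97X-D/def2-SVP//B3LYP-D3(BJ)/def2-SVP in the gas phase, in electronic energy, between the separate, relaxed molecules of the two sides. The list closes with a -52.1 kcal/mol reaction energy at ωB97X-D/def2-TZVP//B3LYP-D3(BJ)/def2-SVP in the gas phase, in electronic energy, between the separate, relaxed molecules of the two sides.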